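`C[C:6](O)([NH:7]O)[CH:2](O)[CH3:4]`

On C6 of `C[C:6](O)([NH:7]O)[CH:2](O)[CH3:4]` sit a methyl group, a hydroxyl group and the hydroxylamino group bound through N7. Next to it, C2 carries a hydroxyl group, a hydrogen and the methyl carbon C4. On the other side of the arrow stands `C[C:6](O)([CH3:4])[CH:2](O)[NH:7]O`, where C6 carries C4 and C2 carries N7. The bonds C2-C4 and C6-N7 break; C6-C4 and C2-N7 form. At the transition state the reacting atoms make up a ring of four atoms.

What would one expect from these structures? The forecaster reasoned that each carbon kept a hydroxyl group and only traded one neighbour for another. The transition state should then sit near the middle of the path. The two migrating groups were expected to behave unequally: a nitrogen with its lone pair should bridge both carbons at small cost, whereas a methyl carbon would need a costly electron-deficient bridge. The forecaster reasoned that the nitrogen would bridge first, so that C2-N7 should develop before C2-C4 broke. The methyl carbon would then move in a second phase, and that would give a path in two stages. The forecaster reasoned that lone pairs on nitrogen and the hydroxyl groups would help but that forcing the methyl carbon through a bridge would still cost dearly.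

The calculation now takes over. Energies are given in electronic energy at B3LYP-D3(BJ)/def2-SVP in the gas phase, unless something else is named, and a barrier is counted from the minimum at the reactant end of the path. By bond order is meant the Wiberg bond order in the IAO basis. Take C6-N7 and C2-C4: at 3% of the stretch of the path in which the bonds change the electronic energy at B3LYP-D3(BJ)/def2-SVP in the gas phase is 28.8 kcal/mol above the minimum at the reactant end of the path, with C6-C4 at 2.50 Å (bond order 0.01), C2-N7 at 2.72 Å (0.01), C2-C4 at 1.55 Å (0.98), C6-N7 at 1.89 Å (0.78).

Where does the transition state lie? The transition state comes at 52% of the stretch of the path in which the bonds change. The blind forecast that the transition state would be central holds: judged by how far the bond changes have come at the transition state, 51% on average (under 40% early, over 60% late), the transition state is central; the per cent of the stretch says where it lies on the way, which is another measure.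

How high is the barrier? The calculation gives a 99.3 kcal/mol barrier in electronic energy above the minimum at the reactant end of the path at ωB97M-V/def2-TZVP//B3LYP-D3(BJ)/def2-SVP in the gas phase, and the path's own energies give a 94.0 kcal/mol barrier in electronic energy above the minimum at the reactant end of the path at B3LYP-D3(BJ)/def2-SVP in the gas phase. The blind forecast of 55.0 kcal/mol for the barrier in electronic energy above the minimum at the reactant end of the path at B3LYP-D3(BJ)/def2-SVP in the gas phase was 39.0 kcal/mol too low.

Do the bonds change together or one after the other? Along the path C6-N7 changes before C2-C4. Along the path C2-N7 lags behind C6-N7. C6-N7 is half changed at 27% of the stretch of the path in which the bonds change, and C2-N7 is half changed at 72% of that stretch. As for the two bonds at C2, the blind forecast that C2-N7 would change before C2-C4 along the path does not hold: along the path C2-N7 lags behind C2-C4. The forecast that the path would run in two stages does not hold: along the path the bonds change in one stage.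

Now the new bonds C6-C4 and C2-N7: at 75% of the stretch of the path in which the bonds change the electronic energy at B3LYP-D3(BJ)/def2-SVP in the gas phase is 64.1 kcal/mol above the minimum at the reactant end of the path, with C6-C4 at 1.70 Å (bond order 0.86), C2-N7 at 2.34 Å (0.54), C2-C4 at 2.28 Å (0.06), C6-N7 at 2.80 Å (0.01).

Still, at 75% of that stretch the path is not yet at its end: the energy there lies 70.4 kcal/mol above the minimum at the product end of the path. The step as a whole has a -6.3 kcal/mol reaction energy in electronic energy between the minima at the two ends of the path at B3LYP-D3(BJ)/def2-SVP in the gas phase.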